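The forecaster's first thought on seeing `CO[C:4](=O)[C@:2]1(C)[CH:5]=[CH:8][C:7](c2ccco2)=[CH:6]1>>CO[C:4](=O)[C@H:5]1[C:2](C)=[CH:6][C:7](c2ccco2)=[CH:8]1` was that the ester group should be a favourable group to move around the ring.

The step drawn here, read from left to right, is a [1,5]-sigmatropic shift of an acyl group around a cyclopentadiene ring.

Reading the drawing for myself: both molecules contain a five-membered carbon ring. Going round it on the left gives C2, C5, C8, C7 and C6. There C2 is the saturated ring carbon and carries a methyl group and the ester group, attached through C4. The ring double bonds stand at C5-C8 and C7-C6, and the furyl group sits on C7. On the right, the ester group stands on C5, which bears a hydrogen. The methyl group stays on C2, and the double bonds stand at C2-C6 and C8-C7. As drawn, C4-C2 breaks and C4-C5 forms. C5-C8 and C7-C6 drop to single bonds, while C2-C6 and C8-C7 rise to double bonds.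

The forecaster reasoned that the migrating carbon could use its pi system to interact with the ring pi system in the bridging arrangement. It expected the ester group to lower the energy of the partly bonded structure. The furyl group on C7 should trim the barrier a little further. The forecaster judged the barrier from these arguments.

For the position of the transition state, the forecaster reasoned that a trisubstituted alkene would replace the quaternary saturated centre. It thought the step should be mildly exothermic, and it concluded that the transition state would be early. It expected C4-C2 to be stretched at that point, and it expected C4-C5 to stay the longer of the two.

Now the energies, convention first: energies are given in enthalpy at ωB97M-V/def2-TZVP//B3LYP-D3(BJ)/def2-SVP in the gas phase, unless something else is named, and a barrier is counted from the reactant at its lowest located minimum.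

On the height of the step, with the saddle point and the minima on both sides kept as optimised at B3LYP-D3(BJ)/def2-SVP, the barrier in enthalpy above the reactant at its lowest located minimum in the gas phase comes to 27.4 kcal/mol at B3LYP-D3(BJ)/def2-SVP, 27.2 kcal/mol at B3LYP/6-31G(d), 27.6 kcal/mol at B3LYP-D3(BJ)/6-31G(d), 28.0 kcal/mol at M06-2X/6-31G(d) and 30.1 kcal/mol at ωB97M-V/def2-TZVP.

The blind forecast of 25.0 kcal/mol for the barrier in enthalpy above the reactant at its lowest located minimum at ωB97M-V/def2-TZVP//B3LYP-D3(BJ)/def2-SVP in the gas phase came out 5.1 kcal/mol too low.

Between the two ends of the step, the calculation places a reaction energy in enthalpy between the separate, relaxed molecules of the two sides at ωB97M-V/def2-TZVP//B3LYP-D3(BJ)/def2-SVP in the gas phase that comes to -3.4 kcal/mol.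

As a check on the surroundings, going from the gas phase to the SMD (solvation model based on density) continuum model of toluene at B3LYP-D3(BJ)/def2-SVP, in electronic energy, moves the barrier, counted from the reactant at its lowest located minimum, by 0.3 kcal/mol, which counts as about the same.

In a second check, going from the gas phase to the SMD (solvation model based on density) continuum model of acetonitrile at B3LYP-D3(BJ)/def2-SVP, in electronic energy, moves the barrier, counted from the reactant at its lowest located minimum, by 0.7 kcal/mol, which counts as about the same.

Then the shape of the path: the path runs in one stage.

The breaking bond comes in with C4-C2 at 1.53 Å at the reactant end of the path, and the optimised structure has C4-C2 at 1.91 Å at the transition state.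

The forecast of 2.15 Å for C4-C2 came out 0.24 Å too long.

For the forming bond, the calculation has C4-C5 at 1.91 Å.

The forecast of 2.28 Å for C4-C5 came out 0.37 Å too long.

C4-C5 at the transition state, 1.91 Å, and C4-C2, 1.91 Å, are about the same.

The finished bond stands at C4-C5 at 1.52 Å at the product end of the path.

Bond orders and charges come next, and a note on their meaning goes here: the charges are IAO charges and the bond orders are of Wiberg's kind, in the IAO basis, at B3LYP-D3(BJ)/def2-SVP.

The two bonds to the ester carbon show C4-C5 with a bond order of 0.41 at the transition state and C4-C2 with a bond order of 0.42.

Around the ring, the structure carries C2-C6 with a bond order of 1.33 and C8-C7 with a bond order of 1.35.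

Two further ring bonds come in with C5-C8 with a bond order of 1.38 and C7-C6 with a bond order of 1.38.

For the moving carbon, the charges are a charge of 0.52 e on C4 at the reactant end of the path and a charge of 0.51 e on C4 at the transition state.

The atom it leaves has a charge of -0.01 e on C2 at the reactant end of the path and a charge of 0.02 e on C2 at the transition state.

The atom it goes to has a charge of -0.14 e on C5 at the reactant end of the path and a charge of -0.15 e on C5 at the transition state.

How far have the two bonds come? C4-C5 stands at 44% of its change in bond order, and C4-C2 stands at 55% of its change in bond order.

The two forming and breaking bonds have made 49% of their change in bond order on average.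

The blind forecast that the transition state would be early does not hold: the transition state is central.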